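`F/[CH:6]=[CH:2]/[CH:3]=[CH2:1].COC(=O)[C:8](Br)=[CH2:4]`

C1-C4 forms. C6-C8 forms. Those are the two new bonds I need, and no bond on my list breaks outright. I write the partners down. The diene is `F/[CH:6]=[CH:2]/[CH:3]=[CH2:1]`, with the fluorine on C6 and a methylene end at C1. The alkene is `COC(=O)[C:8](Br)=[CH2:4]`, where C8 carries both the bromine and the ester group and C4 is a plain methylene end.

Now the bookkeeping inside the two molecules. C1-C3 drops to a single bond. C2-C6 drops to a single bond. C4-C8 drops to a single bond. C3-C2 rises to a double bond. I check this against the product `COC(=O)[C@@:8]1(Br)[C@@H:6](F)[CH:2]=[CH:3][CH2:1][CH2:4]1`. Good, the drawing has just these bonds, and the ring as drawn has six members.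

At the saddle point the reacting atoms form a ring of six atoms. The diene is s-cis there, and the approach is endo. I accept that and move on.

What is still open? How high is the barrier? And how does that number differ when other levels are applied to the same optimised structures? I fix the convention before any energy: the level is B3LYP-D3(BJ)/def2-SVP in the gas phase and the energies are given in electronic energy, unless something else is named; a barrier is counted from the separated molecules.

I start with the geometry's own level, which yields a barrier of 7.9 kcal/mol in electronic energy above the separated molecules at B3LYP-D3(BJ)/def2-SVP in the gas phase. Next I take the other levels one by one as single points. I obtain a barrier of 12.7 kcal/mol in electronic energy above the separated molecules at B3LYP-D3(BJ)/def2-TZVP//B3LYP-D3(BJ)/def2-SVP in the gas phase. Then comes a barrier of 6.1 kcal/mol in electronic energy above the separated molecules at PBE0-D3(BJ)/def2-SVP//B3LYP-D3(BJ)/def2-SVP in the gas phase. Its partner is a barrier of 9.9 kcal/mol in electronic energy above the separated molecules at PBE0-D3(BJ)/def2-TZVP//B3LYP-D3(BJ)/def2-SVP in the gas phase. After that I note a barrier of 11.0 kcal/mol in electronic energy above the separated molecules at M06-2X/6-31G(d)//B3LYP-D3(BJ)/def2-SVP in the gas phase. The remaining entry is a barrier of 16.7 kcal/mol in electronic energy above the separated molecules at ωB97X-D/def2-TZVP//B3LYP-D3(BJ)/def2-SVP in the gas phase.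

Now the reaction energies, same order. The calculation finds a reaction energy in electronic energy between the separate, relaxed molecules of the two sides at B3LYP-D3(BJ)/def2-SVP in the gas phase that comes to -49.2 kcal/mol. Beside it stands a reaction energy in electronic energy between the separate, relaxed molecules of the two sides at B3LYP-D3(BJ)/def2-TZVP//B3LYP-D3(BJ)/def2-SVP in the gas phase that comes to -41.4 kcal/mol. I also have a reaction energy in electronic energy between the separate, relaxed molecules of the two sides at PBE0-D3(BJ)/def2-SVP//B3LYP-D3(BJ)/def2-SVP in the gas phase that comes to -58.0 kcal/mol. Then there is a reaction energy in electronic energy between the separate, relaxed molecules of the two sides at PBE0-D3(BJ)/def2-TZVP//B3LYP-D3(BJ)/def2-SVP in the gas phase that comes to -51.3 kcal/mol. I write down a reaction energy in electronic energy between the separate, relaxed molecules of the two sides at M06-2X/6-31G(d)//B3LYP-D3(BJ)/def2-SVP in the gas phase that comes to -54.4 kcal/mol. I close this list with a reaction energy in electronic energy between the separate, relaxed molecules of the two sides at ωB97X-D/def2-TZVP//B3LYP-D3(BJ)/def2-SVP in the gas phase that comes to -47.2 kcal/mol.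

Now the shifts of the barrier against the geometry's own level, again in that order. Going from B3LYP-D3(BJ)/def2-SVP to B3LYP-D3(BJ)/def2-TZVP//B3LYP-D3(BJ)/def2-SVP, in electronic energy in the gas phase, raises the barrier, counted from the separated molecules, by 4.8 kcal/mol. Going from B3LYP-D3(BJ)/def2-SVP to PBE0-D3(BJ)/def2-SVP//B3LYP-D3(BJ)/def2-SVP, in electronic energy in the gas phase, lowers the barrier, counted from the separated molecules, by 1.8 kcal/mol. Going from B3LYP-D3(BJ)/def2-SVP to PBE0-D3(BJ)/def2-TZVP//B3LYP-D3(BJ)/def2-SVP, in electronic energy in the gas phase, raises the barrier, counted from the separated molecules, by 2.0 kcal/mol. Going from B3LYP-D3(BJ)/def2-SVP to M06-2X/6-31G(d)//B3LYP-D3(BJ)/def2-SVP, in electronic energy in the gas phase, raises the barrier, counted from the separated molecules, by 3.1 kcal/mol. Going from B3LYP-D3(BJ)/def2-SVP to ωB97X-D/def2-TZVP//B3LYP-D3(BJ)/def2-SVP, in electronic energy in the gas phase, raises the barrier, counted from the separated molecules, by 8.8 kcal/mol.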